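Start with what hangs on the reacting atoms: `Br[C:3]#[N+:4][O-:2].C[C@H](Br)[CH:5]=[O:7]>>C[C@H](Br)[C@@H:5]1[O:2][N:4]=[C:3](Br)[O:7]1`. The step drawn here, read from left to right, is a 1,3-dipolar cycloaddition of a nitrile oxide to a carbonyl group. The nitrile oxide `[O-:2][N+:4]#[C:3]Br` carries bromine directly on C3, and C3 is triple-bonded to N4; N4 bears the formal plus charge, and O2, bonded to N4, bears the formal minus charge. The other molecule, `C[C@H](Br)[CH:5]=[O:7]`, is an aldehyde: C5 holds one hydrogen, is double-bonded to O7 and is attached to a stereocentre bearing bromine, methyl and hydrogen. Two bonds form, C3-O7 and O2-C5. O7-C5 drops to a single bond, and C3-N4 is drawn double in the product `C[C@H](Br)[C@@H:5]1[O:2][N:4]=[C:3](Br)[O:7]1`. This closes a five-membered ring of C5, O2, N4, C3 and O7, and the product carries no formal charges. C5 is a new stereocentre as drawn, with O2, O7, hydrogen and the bromine-bearing carbon on it. All barriers rest on electronic energies from B3LYP-D3(BJ)/def2-SVP; the zero of every barrier is the separated molecules; every structure stays as optimised in the gas phase; a solvent model changes the energy alone. For this step a barrier of 8.8 kcal/mol in the gas phase stands beside one of 11.3 kcal/mol in a conductor-like polarizable continuum model of acetonitrile; that makes a shift of +2.5 kcal/mol. Across the 72 steps counted in this class, the barrier shifts by a median of +2.8 kcal/mol, in eight of ten steps by +2.3 kcal/mol to +3.5 kcal/mol; this step belongs to those counted and lies within that span. Should a further step of the class come up, add 2.8 kcal/mol to its barrier in the gas phase to estimate the one in the conductor-like model of acetonitrile, the margin being 0.7 kcal/mol, the farthest that the span runs from its median; that margin is on the change of medium alone. This step's barrier by the rule is 8.8 kcal/mol plus 2.8 kcal/mol, which is 11.6 kcal/mol; the barrier computed in the conductor-like model of acetonitrile is 11.3 kcal/mol; the gap, 0.3 kcal/mol, lies inside the margin; had nothing been added, 2.5 kcal/mol would lie between the two.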